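Look at the structures: `CC(=O)c1ccc([C:5]2=[CH:9][C:7](=O)[CH2:1]2)cc1>>CC(=O)c1ccc([C:5]([CH:9]=[C:7]=O)=[CH2:1])cc1`. You have a four-membered ring. C7 carries the carbonyl oxygen, C1 is a methylene carbon, C9 bears one hydrogen, and C5 carries a benzene ring with an acetyl group para to it. So the aryl group sits on one of the two alkene carbons, and C1 lies between C5 and the carbonyl carbon.

The step drawn here, read from left to right, is an electrocyclic ring opening of a cyclobutenone to a vinylketene.

Which bonds have to change? C7-C1 breaks, and no new bond forms between separate atoms. As drawn, C9-C5 drops to a single bond, while C5-C1 and C7-C9 each rise to a double bond. That leaves you with some open questions. How long is the breaking bond at the transition state? How far have the other ring bonds moved? What happens to the charge at each end of the breaking bond? And how high is the climb?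

Take the length. The path begins with a C7-C1 distance of 1.56 Å at the reactant end of the path and reaches a C7-C1 distance of 2.10 Å at the transition state. How far is that in terms of bonding? Bond orders are Wiberg bond orders in the IAO basis and charges are IAO charges, at B3LYP-D3(BJ)/def2-SVP. At the saddle point you find a bond order of 0.44 for C7-C1 at the transition state, and C7-C1 stands at 56% of its change in bond order. The remaining ring bonds show a bond order of 1.35 for C7-C9, a bond order of 1.31 for C5-C1 and a bond order of 1.35 for C9-C5.

Now the charges. Compare -0.31 e on C1 at the reactant end of the path with -0.39 e on C1 at the transition state. At the other end of the bond, put 0.38 e on C7 at the reactant end of the path beside 0.40 e on C7 at the transition state.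

Where on the path are you? This is a central transition state, and the path runs in one stage.

So how high is it? The level is ωB97M-V/def2-TZVP//B3LYP-D3(BJ)/def2-SVP in the gas phase and the energies are given in electronic energy, unless something else is named; a barrier is counted from the reactant at its lowest located minimum. The calculation gives a barrier of 27.8 kcal/mol above the reactant at its lowest located minimum, in electronic energy at ωB97M-V/def2-TZVP//B3LYP-D3(BJ)/def2-SVP in the gas phase. And where does the step end? It closes with a reaction energy between the reactant and the product, each at its lowest located minimum, in electronic energy at ωB97M-V/def2-TZVP//B3LYP-D3(BJ)/def2-SVP in the gas phase that comes to 0.9 kcal/mol.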